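Look at what the forecaster had in front of it: the two structures, the bonds that change, the level of theory, the medium and the question asked. It saw no number of the calculation: no energy, no bond length, no bond order. You start from the same place, so here is the reaction as drawn: `C[C:9](C)=[N:8][C:7](C)(N)[CH2:5]C>>C[C:9](C)(/[N:8]=[C:7](\C)N)[CH2:5]C`.

Read it with me. In the reactant, C7 carries a methyl group, an amino group, the methylene carbon C5 of an ethyl group, and N8. N8 is joined by a double bond to C9, and C9 bears two methyl groups. Now look at the product. C5 is attached to C9, and N8 is joined by a double bond to C7, which keeps its methyl and amino groups. What has to happen, then? C5-C7 breaks and C9-C5 forms. C9-N8 drops to a single bond, and C7-N8 rises to a double bond. The ethyl group travels from one end of the chain of C7, N8 and C9 to the other.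

What would you make of that with only the structures to go on? The forecaster reasoned that a migration of an alkyl group over three atoms had no low-lying orbital pathway. It pictured a four-membered ring of C5, C7, N8 and C9, with C5 roughly midway between C7 and C9. It reasoned that the saddle would hold a carbon-carbon single bond stretched almost to breaking, with the new bond only partly formed. From this it expected a barrier in the range of thermal alkyl shifts. The forecaster reasoned that the product was the more stable side, so the forming C9-C5 bond should be slightly longer than the breaking C5-C7 bond. It concluded that the transition state should look symmetric enough to be called central.

Now to the calculation, and one convention comes with it: what follows is electronic energy at ωB97M-V/def2-TZVP on geometries from B3LYP-D3(BJ)/def2-SVP in the gas phase wherever nothing else is named, with each barrier counted from the minimum at the reactant end of the path. How high is the climb? The calculation arrives at an 87.8 kcal/mol barrier in electronic energy above the minimum at the reactant end of the path at ωB97M-V/def2-TZVP//B3LYP-D3(BJ)/def2-SVP in the gas phase. The blind forecast of 50.0 kcal/mol for the barrier in electronic energy above the minimum at the reactant end of the path at ωB97M-V/def2-TZVP//B3LYP-D3(BJ)/def2-SVP in the gas phase came out 37.8 kcal/mol too low. What separates the two ends of the path? Here the calculation has a reaction energy in electronic energy between the minima at the two ends of the path at ωB97M-V/def2-TZVP//B3LYP-D3(BJ)/def2-SVP in the gas phase that comes to -8.5 kcal/mol. Is there a stop on the way? The path runs in one stage.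

Turn now to the geometry, and begin with the bond that breaks. The path opens with C5-C7 measuring 1.55 Å at the reactant end of the path, and the saddle point has C5-C7 measuring 2.56 Å at the transition state. The forecast of 2.15 Å for C5-C7 came out 0.41 Å too short. Next comes the bond that forms. The optimised saddle has C9-C5 measuring 2.51 Å, and the path closes with C9-C5 measuring 1.55 Å at the product end of the path. The blind forecast of 2.25 Å for C9-C5 at the transition state came out 0.26 Å too short. Which of the two partial bonds is the longer one? C5-C7 at the transition state, 2.56 Å, is longer than C9-C5, 2.51 Å.

Lengths tell you where the atoms are; what about the bonding? For this part of the story, by bond order is meant the Wiberg bond order in the IAO basis, by charge the IAO charge, at B3LYP-D3(BJ)/def2-SVP. At the saddle you find a bond order of 0.26 for C5-C7 at the transition state and a bond order of 0.27 for C9-C5. Around the nitrogen the calculation shows a bond order of 1.25 for C7-N8 and a bond order of 1.49 for C9-N8.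

What of the charges on the three carbons? The migrating carbon has a charge of -0.24 e on C5 at the reactant end of the path and a charge of -0.48 e on C5 at the transition state. The carbon it leaves has a charge of 0.24 e on C7 at the reactant end of the path and a charge of 0.33 e on C7 at the transition state. The carbon it reaches has a charge of 0.19 e on C9 at the reactant end of the path and a charge of 0.24 e on C9 at the transition state.

How much of each change is done at the saddle? C5-C7 has covered 74% of the way to its product bond order, and C9-C5 has covered 26% of the way to its product bond order. C5-C7 is further along than C9-C5 at the transition state. The calculation assigns a synchronicity of 0.52 at the transition state. On average the two forming and breaking bonds stand at 50% of their change in bond order at the transition state. And the look of the transition state? The blind forecast that the transition state would be central holds: this is a central transition state.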